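What sits on and next to the reacting atoms? The step as drawn is `CC(C)(c1ccccc1F)[C:6]#[CH:2].Cl[B:9](Cl)[Cl:7]>>CC(C)(c1ccccc1F)/[C:6](=[CH:2]/[Cl:7])[B:9](Cl)Cl`.

As drawn, from left to right, this step is a haloboration of an alkyne, boron and the halogen adding to one side over four centres.

Which molecules stand on the left? One is a terminal alkyne. C6 and C2 share its triple bond, and C2 is the end carbon, with one hydrogen. C6 carries a quaternary carbon, and that carbon bears two methyl groups and a phenyl ring with fluorine on the ring carbon next to the point of attachment. The other molecule is boron trichloride, with B9 at its centre and Cl7 as the one of its three chlorines that takes part in the change.

What stands on the right? One molecule, an alkene with a chlorine on one end of its double bond and a dichloroboryl group on the other. The quaternary carbon and its fluorinated ring are part of this molecule too.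

Which bonds are new, and which are gone? C6-B9 forms, and C2-Cl7 forms. B9-Cl7 breaks. C6-C2 drops to a double bond.

Where do the two new partners stand? Boron is on C6, the alkene carbon that carries the quaternary carbon. Cl7 is on C2, the alkene carbon with the hydrogen. Across the double bond, as drawn, B9 and Cl7 are cis to each other.

The level is B3LYP-D3(BJ)/def2-SVP in the gas phase, for geometries and harmonic frequencies too; in this class two molecules become one; the two reaction energies told here are taken between the separate, relaxed molecules of the two sides, as the product side's energy less the reactant side's; 298.15 K, every species an ideal gas at 1 atm. For this step the calculation gives a reaction energy of -19.4 kcal/mol in electronic energy and of -5.1 kcal/mol in free energy: its correction is +14.3 kcal/mol. By itself the entropy term is +12.0 kcal/mol: of two molecules' translation and rotation only one molecule's is left in the product; zero-point energy and thermal enthalpy make up the other +2.3 kcal/mol of the correction. Over all 22,021 computed steps in which two molecules become one, whatever their class, none larger than 28 non-hydrogen atoms, the middle one of the corrections is +18.1 kcal/mol; four in five stay between +16.1 kcal/mol and +19.7 kcal/mol; where no class is known, add 18.1 kcal/mol to the electronic reaction energy and keep a margin of 2.0 kcal/mol. That count is mostly of cycloadditions, though, and a whole class of any kind can lie outside its margin, often at about 15 kcal/mol. The 62 steps counted for this class have their median correction at +13.7 kcal/mol, and four in five of the corrections lie between +12.6 kcal/mol and +14.6 kcal/mol; the step told here stands inside that range. With the class known, add 13.7 kcal/mol to a further step's electronic reaction energy to get the one in free energy, with a margin of 1.1 kcal/mol, as far as that range reaches from the median; the margins told here describe the correction's spread, not the reaction energy's accuracy. This step by the coarser rule: -1.3 kcal/mol, against -5.1 kcal/mol from the calculation, a gap of 3.8 kcal/mol, outside that rule's margin of 2.0 kcal/mol. The class's rule on this step: -19.4 kcal/mol plus 13.7 kcal/mol gives -5.7 kcal/mol, 0.6 kcal/mol from the computed -5.1 kcal/mol, inside the class's margin of 1.1 kcal/mol; of the two the class's rule lands nearer.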